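On the left of the scheme `O=C(C(F)(F)F)[c:11]1cc[c:7]([O:4][CH2:5][CH:8]=[CH2:6])[cH:9][cH:10]1>>O=C(C(F)(F)F)[C:11]1=[CH:10][C@H:9]([CH2:6][CH:8]=[CH2:5])[C:7](=[O:4])C=C1` stands an aryl ether: ring carbon C7 bears O4, and O4 bears the allyl chain, with the methylene C5 next to the oxygen, then C8, then the terminal methylene C6. C9 is the ring carbon next to C7 and bears a hydrogen; its neighbour C10 also bears a hydrogen and is joined to C11. C11 stands para to C7 on the benzene ring and bears the trifluoroacetyl group. On the right, C9 bears its hydrogen and the allyl chain, joined through C6, with C8 and C5 now forming the alkene end; C7 is a ketone carbon with O4 as its oxygen; C11 still bears the trifluoroacetyl group.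

As drawn, from left to right, this step is a Claisen-type [3,3]-sigmatropic rearrangement of an allyl vinyl or allyl aryl ether, sulfide or amine.

As drawn, C9-C6 forms and O4-C5 breaks. C7-O4, C5-C8 and C10-C11 each rise to a double bond, while C8-C6, C9-C7 and C9-C10 each drop to a single bond. The drawings leave open how high the step climbs, where its saddle point lies, and how the forming and the breaking bond share the change.

Two conventions apply from here on. The setting, unless another is named: electronic energy, B3LYP-D3(BJ)/def2-SVP, the gas phase, with a barrier measured from the minimum at the reactant end of the path. In addition, by bond order is meant the Wiberg bond order in the IAO basis, by charge the IAO charge.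

Along the path, look at C9-C6 and O4-C5: 26% into the stretch of the path in which the bonds change, the electronic energy at B3LYP-D3(BJ)/def2-SVP in the gas phase stands at 27.3 kcal/mol above the minimum at the reactant end of the path; C9-C6 is 2.49 Å long (bond order 0.11), O4-C5 is 1.82 Å long (0.62).

Where does the transition state lie? The transition state lies at 54% of the stretch of the path in which the bonds change. At that saddle point, C9, C7, O4, C5, C8 and C6 form a ring in the chair shape, and C10 and C11 stand outside it. The climb to this saddle point comes out as a 34.7 kcal/mol barrier at B3LYP-D3(BJ)/def2-SVP in the gas phase, in electronic energy, above the minimum at the reactant end of the path. Beside it stands a 40.5 kcal/mol barrier at ωB97M-V/def2-TZVP//B3LYP-D3(BJ)/def2-SVP in the gas phase, in electronic energy, above the minimum at the reactant end of the path.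

How far have the forming and the breaking bond come at the saddle point? The two forming and breaking bonds have made 55% of their change in bond order at the transition state, on average: by that measure (under 40% early, over 60% late) it is central; where it lies on the way, in per cent of the stretch, is another measure.

Do the two bonds change together, or one after the other? Along the path C9-C6 lags behind O4-C5. In the calculation, O4-C5 reaches half of its change at 37% of the stretch of the path in which the bonds change, and C9-C6 reaches half of its change at 64% of that stretch. The path has a single stage.

Past the saddle point, look again at C9-C6 and O4-C5: 96% into the stretch of the path in which the bonds change, the electronic energy at B3LYP-D3(BJ)/def2-SVP in the gas phase stands at 21.8 kcal/mol above the minimum at the reactant end of the path; C9-C6 is 1.68 Å long (bond order 0.84), O4-C5 is 2.51 Å long (0.04).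

At 96% of that stretch the path is not yet at its end: the energy there lies 7.2 kcal/mol above the minimum at the product end of the path. The calculation gives a reaction energy of 14.6 kcal/mol at B3LYP-D3(BJ)/def2-SVP in the gas phase, in electronic energy, between the minima at the two ends of the path.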